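`C/[N+:6]([CH2-:1])=[CH:8]/C.CCC[C:4]#[C:2]C`

Five atoms make up the ring in which the bonds change in this case: C1, N6 and C8 in `[CH2-]/[N+](C)=C\C`, and C2 and C4 in `CC#CCCC`. The reaction as drawn is `C/[N+:6]([CH2-:1])=[CH:8]/C.CCC[C:4]#[C:2]C>>CCC[C:4]1=[C:2](C)[CH2:1][N:6](C)[C@H:8]1C`. As drawn, from left to right, this step is a 1,3-dipolar cycloaddition of an azomethine ylide to an alkyne.

In the left-hand molecule N6 carries the formal positive charge and a methyl group. It is joined by a single bond to C1, a methylene end with the formal negative charge, and by a double bond to C8, which bears a hydrogen and a methyl group. In the alkyne, C2 bears a methyl group and C4 a propyl chain, and a triple bond joins the two. Each end of the three-atom unit C1, N6, C8 meets one end of that triple bond: C8 bonds to C4, and C1 bonds to C2.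

Two bonds form, C8-C4 and C1-C2, and the drawn product is a five-membered ring. In it, C8-N6 drops to a single bond, and C4-C2 is drawn double where the left side has it triple. C2 keeps its methyl group and C4 its propyl chain. C1 is now a ring methylene between N6 and C2, and C8 stands between N6 and C4. Neither N6 nor C1 carries a formal charge on the right.

Three matters stay open in the drawing: the place of the transition state on the path, its height, and the order in which the two new bonds change.

From here the account turns to the calculation, and unless something else is named, barriers are counted from the complex of the two partners and given in electronic energy, in the gas phase, at B3LYP-D3(BJ)/def2-SVP. For the new contacts, the bond orders are of Wiberg's kind, in the IAO basis. Take the two forming bonds, C8-C4 and C1-C2, on the path: the point at 2% of the stretch of the path in which the bonds change has an electronic energy at B3LYP-D3(BJ)/def2-SVP in the gas phase of 4.5 kcal/mol above the complex of the two partners, with 2.77 Å for C8-C4 (bond order 0.06), 2.83 Å for C1-C2 (0.06).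

Where does the transition state lie? The transition state is reached at 31% of the stretch of the path in which the bonds change. How high does it stand? The calculation gives a barrier of 7.7 kcal/mol in electronic energy above the complex of the two partners at B3LYP-D3(BJ)/def2-SVP in the gas phase. Beside it stands a barrier of 9.2 kcal/mol in electronic energy above the complex of the two partners at ωB97M-V/def2-TZVP//B3LYP-D3(BJ)/def2-SVP in the gas phase. How far have the two forming bonds come there? The two forming bonds have made 22% of their change in bond order at the transition state, on average: by that measure (under 40% early, over 60% late) it is early; where it lies on the way, in per cent of the stretch, is another measure.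

Do C8-C4 and C1-C2 change together, or one after the other? Along the path C1-C2 and C8-C4 change together. Along the stretch itself, C8-C4 reaches half of its change at 52% of the stretch of the path in which the bonds change, and C1-C2 reaches half of its change at 51% of that stretch. The path runs in one stage.

Then C8-C4 and C1-C2 once more: the point at 51% of the stretch of the path in which the bonds change has an electronic energy at B3LYP-D3(BJ)/def2-SVP in the gas phase of 1.6 kcal/mol above the complex of the two partners, with 2.21 Å for C8-C4 (bond order 0.48), 2.18 Å for C1-C2 (0.51). From the point at 51% of that stretch the energy has 75.5 kcal/mol yet to fall to the minimum at the product end of the path. Computed for the whole step, there is a reaction energy that comes to -73.9 kcal/mol in electronic energy between the minima at the two ends of the path at B3LYP-D3(BJ)/def2-SVP in the gas phase.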